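`C[C:7]([CH3:5])=[CH:2][CH-:3][N+:9]#[C:8]C#N>>C[C:7](=[CH2:5])/[CH:2]=[CH:3]\[N:9]=[CH:8]\C#N`

`C[C:7]([CH3:5])=[CH:2][CH-:3][N+:9]#[C:8]c1cccc(C(F)(F)F)c1>>C[C:7](=[CH2:5])/[CH:2]=[CH:3]\[N:9]=[CH:8]\c1cccc(C(F)(F)F)c1`

The two reactions shown share their class: either one, taken from left to right as drawn, is a [1,6] shift of hydrogen from a methyl group, cis to the dipole on the far carbon of the vinyl group, to the nitrile carbon of a C-vinyl nitrile ylide, giving a 2-azatriene.

The cyano member and the 3-(trifluoromethyl)phenyl member share one reacting chain of atoms, C5, C7, C2, C3, N9 and C8, and an unlabelled methyl group on C7. On the left-hand side of each reaction stands a nitrile ylide. In it, C5 is a methyl carbon holding H5, C7 and C2 are joined by a double bond, C3 bears a formal negative charge, N9 bears a formal positive charge, and N9 and C8 are joined by a triple bond. On the right-hand side stands a neutral azatriene, with C5 as a terminal methylene carbon. The C5-H5 bond is gone there, and the C8-H5 bond is new. C5-C7 rises to a double bond, C7-C2 drops to a single bond, and C2-C3 rises to a double bond. The nitrogen-carbon triple bond of the left-hand side is a double bond on the right-hand side.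

The one group that is changed is the substituent on C8: a cyano group in the cyano member, a 3-(trifluoromethyl)phenyl group in the 3-(trifluoromethyl)phenyl member. On both sides of each reaction this group is bonded directly to C8, an atom whose bonds change. In the 3-(trifluoromethyl)phenyl member, C8 is bonded to a ring carbon, and the trifluoromethyl group stands two ring bonds from that carbon, at the meta position.

Two reaction energies within 1.0 kcal/mol of each other are too close to call; otherwise the more negative one is named as the lower; the reaction energies compared are electronic ones, for the gas phase; at neither level is a structure relaxed again: reactants and products stand as optimised at B3LYP-D3(BJ)/def2-SVP; one definition serves both members: right-hand side less left-hand side, taken between the reactant and the product, each at its lowest located minimum. At B3LYP-D3(BJ)/def2-SVP, -21.4 kcal/mol is computed as the reaction energy of the cyano member, -25.0 kcal/mol as that of the 3-(trifluoromethyl)phenyl member; the two differ by 3.6 kcal/mol, with the 3-(trifluoromethyl)phenyl member the lower. Taken at B3LYP-D3(BJ)/def2-TZVP, the reaction energy is -22.2 kcal/mol in the cyano member's case and -25.2 kcal/mol in the 3-(trifluoromethyl)phenyl member's; the 3-(trifluoromethyl)phenyl member's reaction energy is the lower of the two, by 3.0 kcal/mol. Run the 3-(trifluoromethyl)phenyl member's reaction forwards and the cyano member's backwards, on paper: the energy of that exchange is the 3-(trifluoromethyl)phenyl member's reaction energy less the cyano member's. The shifts from B3LYP-D3(BJ)/def2-SVP to B3LYP-D3(BJ)/def2-TZVP are -0.8 kcal/mol (the cyano member) and -0.2 kcal/mol (the 3-(trifluoromethyl)phenyl member); the difference was -3.6 kcal/mol and becomes -3.0 kcal/mol: a change of 0.6 kcal/mol. From 113 reactions of this class 123 pairs were formed and counted: a reaction energy shifts by 0.7 kcal/mol in the median, a difference by 0.4 kcal/mol (sizes only); eight in ten differences change by 0.7 kcal/mol at most; 88 pairs can be ranked at B3LYP-D3(BJ)/def2-SVP, and at B3LYP-D3(BJ)/def2-TZVP the ranking is unchanged in 77, reversed in none and lost, as too close, in 11; the pairs counted for the class include this pair. If a further pair from the class is to be judged, carry the difference at B3LYP-D3(BJ)/def2-SVP over unchanged; eight times out of ten the difference at B3LYP-D3(BJ)/def2-TZVP lies within 0.7 kcal/mol of that; of the 88 ranked pairs the ranking survives in 77; a difference changes by 0.4 kcal/mol in the median, a reaction energy on its own shifts by 0.7 kcal/mol: more, though not twice as much; the counts compare one setting with the other and give no verdict on either level. This pair's own difference changes by 0.6 kcal/mol between the two settings, within the rule's 0.7 kcal/mol; the ranking is the same both times: the 3-(trifluoromethyl)phenyl member lies lower at B3LYP-D3(BJ)/def2-SVP and at B3LYP-D3(BJ)/def2-TZVP.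

How often such an estimate holds was counted on some computed cases of the class; for further cases it may hold less often.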